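What does it cost an aryl radical to bond to the allyl group that its own ring carries on a nitrogen?

Drawn with labels on the reacting atoms, the reaction is `C1CC1(c1cccc(C(N(C[CH:6]=[CH2:2])c2[c:8]c(ccc2F)Oc2ccc3c(n2)sc(n3)NC(=O)C)=O)c1Cl)C#N>>C(C1(c2cccc(C(=O)N3C[C@@H:6]([c:8]4c3c(ccc4Oc3nc4sc(NC(C)=O)nc4cc3)F)[CH2:2])c2Cl)CC1)#N`.

The step is a closure of a five-membered ring by an aryl radical onto an allyl group.

Which bonds change? C6-C8 forms, and the drawn structures show no bond that breaks. C2-C6 falls to a single bond. In the product the unpaired electron stands on C2, a methylene end attached to C6.

What sits around the reacting atoms? C8 is the radical carbon of the ring, flanked by the carbon that bears the nitrogen and the carbon that bears the ether oxygen. The fluorine stands on the next ring carbon beyond the nitrogen-bearing one. The nitrogen also carries the amide carbonyl and the methylene group that links it to C6.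

How close do C6 and C8 come at the saddle point, and what has become of the double bond there? The reactant has a C2-C6 separation of 1.32 Å at the path's reactant end. The transition state shows C6-C8 measuring 2.32 Å at the saddle and C2-C6 at 1.34 Å at the saddle. The product has C6-C8 measuring 1.52 Å at the path's product end and C2-C6 at 1.48 Å at the product end.

How high is the climb to that structure? Both geometries and energies come from a neural network potential named OrbMol v2. Here the measure is gas-phase free energy (low modes after Grimme, 1 atm and 298 K), from the reactant-side minimum. The computation returns a barrier of 3.4 kcal/mol. The path was followed from a single starting conformer.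

Where does the step end? The step has a -33.3 kcal/mol reaction energy, from start to end of the path. The potential was fitted to ωB97M-V in def2-TZVPD.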